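`C/[N+:8]([CH2-:1])=[CH:2]/C#N.C[C:7](C#N)=[CH2:5]`

I start with what is drawn. The ylide `[CH2-:1]/[N+:8](C)=[CH:2]\C#N` has N8 in the middle, with a methyl group of its own, a bare methylene at C1 and a cyano group on C2. That part stays the same in both members. The alkene has a bare methylene at C5 and a methyl group on C7. C7 also bears the group that varies: a cyano group in `[CH2:5]=[C:7](C)C#N`, an acetyl group in `[CH2:5]=[C:7](C)C(C)=O`. The change sits directly on an atom that gains a bond. I write the bonds down. C2-C7 forms. C1-C5 forms. The drawn products, `CN1CC[C@](C)(C#N)[C@@H]1C#N` and `CC(=O)[C@@]1(C)CCN(C)[C@H]1C#N`, each hold a five-membered ring with one nitrogen.

Now, what would the change do? The forecaster reasoned that the pull of the group on C7 on the carbon-carbon double bond would mainly set the barrier. The forecaster judged the acetyl group to be the stronger activator. The forecaster expected the slimmer cyano group to recover part of the difference. The forecaster concluded that the acetyl member would have the lower barrier and put a size on the gap.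

What follows is electronic energy at ωB97M-V/def2-TZVP on geometries from B3LYP-D3(BJ)/def2-SVP in the gas phase wherever nothing else is named, with each barrier counted from the separated molecules. On the direction of the gap, the blind forecast that the acetyl member would have the lower barrier holds: the barrier in electronic energy above the separated molecules at ωB97M-V/def2-TZVP//B3LYP-D3(BJ)/def2-SVP in the gas phase for the cyano member, 5.0 kcal/mol, is higher than that for the acetyl member, 2.7 kcal/mol. The blind forecast of 1.5 kcal/mol for the gap by which the acetyl member would lie below the other, both barriers taken in electronic energy above the separated molecules at ωB97M-V/def2-TZVP//B3LYP-D3(BJ)/def2-SVP in the gas phase, came out 0.8 kcal/mol too small, which counts as a hit. From the acetyl group to the cyano group on C7, the calculation has it that the barrier in electronic energy above the separated molecules at ωB97M-V/def2-TZVP//B3LYP-D3(BJ)/def2-SVP in the gas phase of the cyano member lies 2.3 kcal/mol above that of the acetyl member.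

I commit to that number and turn to the transition states. The cyano member has an exo transition state. The acetyl member has an exo, s-trans one. The changed group stands on C7. The next bond I ask about is C2-C7, the new bond at C7. C2-C7 at the transition state of the cyano member, 2.75 Å, is longer than that bond at the transition state of the acetyl member, 2.67 Å.

Now the other new bond, C1-C5, and how far each bond has come. Bond orders are Wiberg bond orders in the IAO basis, at B3LYP-D3(BJ)/def2-SVP. The two members are about the same in the C1-C5 distance, the mean share of their change in bond order that the two forming bonds have made and the synchronicity, all at the transition state. I take each member on its own. In the acetyl member, C2-C7 at the transition state of the acetyl member, 2.67 Å, is longer than C1-C5, 2.22 Å. In the cyano member, C1-C5 at the transition state of the cyano member, 2.24 Å, is shorter than C2-C7, 2.75 Å. How far along the path do the two saddle points stand? The transition state is early in both members.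

Where does the step end? I look at the drawn products again: each has one new ring and two new carbon-carbon bonds. The reaction energy in electronic energy between the separate, relaxed molecules of the two sides at ωB97M-V/def2-TZVP//B3LYP-D3(BJ)/def2-SVP in the gas phase for the acetyl member, -60.1 kcal/mol, and that for the cyano member, -59.9 kcal/mol, are about the same.

I also want the barriers at the level of the geometries. The barrier in electronic energy above the separated molecules at B3LYP-D3(BJ)/def2-SVP in the gas phase for the acetyl member, -2.0 kcal/mol, is lower than that for the cyano member, 0.1 kcal/mol.

Does the C2-C7 distance at the transition state go along with the barrier here?

In this pair the lower barrier in electronic energy above the separated molecules at ωB97M-V/def2-TZVP//B3LYP-D3(BJ)/def2-SVP in the gas phase goes with the shorter C2-C7 distance at the transition state.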